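`[CH2:5]=[S+:8][O-:6].c1coc([C:1]#[CH:9])n1>>c1coc([C:1]2=[CH:9][O:6][S:8][CH2:5]2)n1`

`[CH2:5]=[S+:8][O-:6].FC(F)(F)[C:1]#[CH:9]>>FC(F)(F)[C:1]1=[CH:9][O:6][S:8][CH2:5]1`

Each of the two reactions drawn here, read from left to right, is a 1,3-dipolar cycloaddition of a sulfine (a thiocarbonyl oxide) to an alkyne.

The single change between the two structures is the group on C1 of the alkyne: an oxazol-2-yl group in the oxazol-2-yl member, a trifluoromethyl group in the trifluoromethyl member. The oxazol-2-yl group is a five-membered ring of three carbons, one nitrogen and one oxygen, joined to C1 through the ring carbon that lies between its nitrogen and its oxygen. The trifluoromethyl group is a carbon bearing three fluorine atoms, joined directly to C1. The sulfine is the same in both members: its methylene carbon C5 is doubly bonded to S8, which carries a formal positive charge, and O6, bonded to S8, carries a formal negative charge. In the alkyne, C1 is triply bonded to the terminal carbon C9, which bears one hydrogen. Two bonds form in each member, C5-C1 and O6-C9, and none breaks as drawn. C5-S8 drops to a single bond, and C1-C9 becomes a double bond. C1 gains a bond, so the changed group sits directly on a reacting atom. Each product is a five-membered ring of C1, C9, O6, S8 and C5, with the changed group on C1 and the formal charges gone.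

The level and the medium stay the same throughout: B3LYP-D3(BJ)/def2-SVP, in the gas phase; both kinds of energy are asked on one set of geometries, optimised at B3LYP-D3(BJ)/def2-SVP, with the harmonic frequencies from there; a gap is called only where it is larger than 1.0 kcal/mol; the two barriers have one kind of zero: the separated molecules; for the free energies every molecule counts as an ideal gas at 1 atm and 298.15 K; two freely moving molecules have become one body at the saddle point, which trades translation and rotation for vibration, and the free energy counts this trade where the electronic energy does not.

In electronic energy, the oxazol-2-yl member has a barrier of 8.6 kcal/mol and the trifluoromethyl member one of 7.9 kcal/mol; the gap, 0.7 kcal/mol, is too close to call.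

The oxazol-2-yl member comes to a barrier of 22.0 kcal/mol in free energy, the trifluoromethyl member to one of 20.6 kcal/mol: the trifluoromethyl member has the lower one, by 1.4 kcal/mol.

The barriers move by +13.4 kcal/mol for the oxazol-2-yl member and by +12.7 kcal/mol for the trifluoromethyl member between electronic energy and free energy; the gap, the trifluoromethyl member's barrier less the oxazol-2-yl member's, goes from -0.7 kcal/mol to -1.4 kcal/mol: a move of 0.7 kcal/mol.

For the 562 pairs counted in this class, which 457 reactions make up, barriers move by 13.5 kcal/mol in the median, gaps by 0.4 kcal/mol, each taken without its sign; in eight of ten pairs the gap moves by 0.7 kcal/mol at most; of the 276 pairs whose gap is called in electronic energy, the order is kept in free energy by 221, turned round by none and too close to call for 55; this pair is among those counted.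

As for a further pair of this class, carry the gap over from electronic energy to free energy unchanged and allow 0.7 kcal/mol, which covers eight cases of ten; a single barrier is another matter: its median move, 13.5 kcal/mol, is at least twice the gap's, 0.4 kcal/mol; how true the harmonic treatment is lies outside these numbers.

This pair's own move of the gap, 0.7 kcal/mol, lies within the 0.7 kcal/mol of eight in ten; the order of the two is too close to call in electronic energy and called in free energy, with the trifluoromethyl member the lower.

How often such an estimate holds was counted on some computed cases of the class; for further cases it may hold less often.

The def2-SVP basis is too small for the bonds of oxidised sulfur. Outside that comparison, on the same geometries, the more reliable ωB97M-V/def2-TZVP gives electronic barriers of 18.5 kcal/mol for the oxazol-2-yl member and 17.8 kcal/mol for the trifluoromethyl member.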